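The acetoxy member is drawn as `C[Si](C)(C)[N:8]=[N+:2]=[N-:9].CC(=O)O[CH:5]=[CH2:6]>>CC(=O)O[C@@H:5]1[N:9]=[N:2][N:8]([Si](C)(C)C)[CH2:6]1`, and the methoxymethyl member as `C[Si](C)(C)[N:8]=[N+:2]=[N-:9].COC[CH:5]=[CH2:6]>>COC[C@H:5]1[N:9]=[N:2][N:8]([Si](C)(C)C)[CH2:6]1`. As drawn, from left to right, either reaction is a 1,3-dipolar cycloaddition of an azide to an alkene.

In both reactions the azide partner is the same molecule, trimethylsilyl azide, a chain of three nitrogens: N8 carries the trimethylsilyl group and is bonded to the central N2, and N2 is bonded to the terminal N9. The alkene unit is also common to both: C5 is its substituted carbon, bearing one hydrogen, and C6 is an unsubstituted methylene end. The same two bonds form in each reaction: N8-C6 joins the silylated nitrogen to the methylene end, and N9-C5 joins the terminal nitrogen to the substituted carbon. No bond breaks as drawn. C6-C5 drops to a single bond, and N8-N2 drops to a single bond.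

One group is changed, and it stands on C5, an atom that gains a bond. In the acetoxy member, C5 carries the acetoxy group through its ester oxygen, and the alkene partner is vinyl acetate. In the methoxymethyl member, a methylene carbon lies between C5 and the ether oxygen, and the alkene partner is allyl methyl ether.

Each product is a five-membered ring of N8, N2, N9, C5 and C6, a triazoline with the trimethylsilyl group on N8, a double bond between N2 and N9, and the changed group on C5.

Both media use one set of geometries, optimised in the gas phase; the kind of energy and the level stay the same throughout: electronic energy, at B3LYP-D3(BJ)/def2-SVP; which barrier is the lower is said only for gaps over 1.0 kcal/mol; either member's barrier starts from the separated molecules. In the gas phase the barrier is 17.3 kcal/mol for the acetoxy member and 16.6 kcal/mol for the methoxymethyl member: the two lie 0.7 kcal/mol apart, too close to call. The acetoxy member's barrier stands at 19.8 kcal/mol and the methoxymethyl member's at 17.8 kcal/mol in a conductor-like polarizable continuum model of acetonitrile; the methoxymethyl member's is the lower by 2.0 kcal/mol. The barriers move by +2.5 kcal/mol for the acetoxy member and by +1.2 kcal/mol for the methoxymethyl member between the gas phase and the conductor-like model of acetonitrile; the gap between the two, counted as the methoxymethyl member's barrier less the acetoxy member's, changes from -0.7 kcal/mol to -2.0 kcal/mol, by 1.3 kcal/mol. Across 490 counted pairs of 505 reactions in this class, a single barrier moves by a median of 1.4 kcal/mol, the gap of a pair by a median of 0.5 kcal/mol, signs left aside; eight of ten gaps stay within 1.1 kcal/mol; among the 278 pairs with a called gap in the gas phase the order is the same in the conductor-like model of acetonitrile for 228, the other way round for none and too close to call for 50; the count takes in this pair too. With a further pair of the class in view, carry the gap over from the gas phase to the conductor-like model of acetonitrile unchanged and allow 1.1 kcal/mol, which covers eight cases of ten; a barrier by itself moves by 1.4 kcal/mol in the median, at least twice as far as a gap (0.5 kcal/mol); these numbers are on the change of medium alone, not on how true the continuum model is. This pair's gap moves by 1.3 kcal/mol, beyond the allowance of 1.1 kcal/mol; too close to call in the gas phase, the pair's order is called in the conductor-like model of acetonitrile: the methoxymethyl member has the lower barrier.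

How often such an estimate holds was counted on some computed cases of the class; for further cases it may hold less often.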